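How far along its path does the saddle point of `Cl[C:3](=[CH2:5])[CH:7]=[O:2].CCO[CH:6]=[CH2:4]>>CCO[C@@H:6]1[O:2][CH:7]=[C:3](Cl)[CH2:5][CH2:4]1` lie, and does that go with other steps of its kind?

Start with the bonds that have to be made: C5-C4 and O2-C6. These are the two bonds that form, and as drawn none breaks. As drawn, from left to right, this step is a hetero-Diels-Alder reaction of a heterodiene with an alkene.

Take the heterodiene. It is an unsaturated aldehyde with a chlorine on its chain, and its reacting atoms run C5, C3, C7, O2. C5 is a methylene end, doubly bonded to C3. C3 carries the chlorine and is joined by a single bond to C7. C7 is the aldehyde carbon: it carries one hydrogen and is doubly bonded to O2.

Now the alkene, which is ethyl vinyl ether. C4 is its methylene end, doubly bonded to C6. C6 carries one hydrogen and the ethoxy group, attached through the ether oxygen. That oxygen has no label and none of its bonds changes.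

Next, go round the reacting atoms and read off what the drawn structures ask for. C5-C3 drops to a single bond. C3-C7 rises to a double bond. C7-O2 drops to a single bond. C4-C6 drops to a single bond. The product is a ring of six atoms, five carbons and one oxygen, and it runs O2, C7, C3, C5, C4, C6 and back to O2.

What stands at the reacting atoms? The new bond C5-C4 joins two methylene ends, and neither carries a substituent. The chlorine stands on C3, right next to C5. The new bond O2-C6 joins the former aldehyde oxygen to the carbon with the ethoxy group, so C6 ends up holding two oxygens, and the product is drawn with one configuration at that carbon. C7 keeps its hydrogen and stands next to O2 in the product, doubly bonded to C3, which keeps the chlorine.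

At the saddle point the reacting atoms form a ring of six atoms, and the shape is exo. This is the step whose path was traced from that saddle point down to both ends.

Counted from the complex of the two partners, the energies are electronic, at B3LYP-D3(BJ)/def2-SVP in the gas phase; how far a bond has come is measured by the share made of its change in Wiberg bond order from end to end of the path. This step's barrier is 13.7 kcal/mol and its reaction energy -30.7 kcal/mol. The saddle point has C5-C4 at 1.99 Å (bond order 0.50) and O2-C6 at 2.48 Å (bond order 0.14). At the saddle point the two forming bonds have come 33% of their way on the mean; its class, 165 steps computed alike, has a median of 35%, with eight of ten from 28% to 42%: this step lies inside that span. Of these steps the half with a reaction energy of -29.0 kcal/mol or under has its saddle points at a median of 30%, the other half at 39%: in this class the bonds have come less far at the saddle points of the more downhill steps; this step is of the more downhill half. Its class beside two others computed alike, in the order of their median reaction energies; each gives that median and the median of how far the bonds have come at the saddle points: 410 steps of the kind a 1,3-dipolar cycloaddition of a nitrile sulfide to an alkene: -33.6 kcal/mol, 27%; this step's own class, 165 steps: -29.0 kcal/mol, 35%; 46 steps of the kind a 1,3-shift of a silyl group from nitrogen to oxygen: +9.2 kcal/mol, 51%. Over the steps of this step's class the bond in C5-C4's place is the further along at the saddle point in 63 of every 100, the one in O2-C6's place in 0; in 37 the two are level or no call can be made; in this step C5-C4 is the further along. Eight of ten or more of the steps of this step's class keep within 7 points of its median; allow for as much on a next step of the class; less far the more downhill that next step is. At the more reliable ωB97M-V/def2-TZVP the median reaction energy for the 1,3-dipolar cycloaddition of a nitrile sulfide to an alkene would be about -44 kcal/mol in place of -33.6 kcal/mol.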